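`Br[C:5]#[N+:9][O-:7].CC[C:3]#[C:1]C(=O)OC`

In this case a bromine atom sits directly on C5, the carbon end of a nitrile oxide whose chain runs from C5 through N9 to O7. C5-N9 is drawn as a triple bond, N9 bears a formal positive charge, and O7, at the far end of the chain, bears a formal negative one. In the other partner, an alkyne, the triple bond C1-C3 carries a different group at each end: the methyl ester stands on C1, with its carbonyl carbon as the neighbour of C1, and the ethyl group stands on C3, with its methylene carbon as the neighbour of C3. The reaction as drawn is `Br[C:5]#[N+:9][O-:7].CC[C:3]#[C:1]C(=O)OC>>CC[c:3]1[o:7][n:9][c:5](Br)[c:1]1C(=O)OC`.

Reading the labels across the arrow, two bonds form in the same step, C5-C1 and O7-C3. The carbon that bears bromine thus becomes bonded to the carbon that bears the ester, and the carbon that bears the ethyl group becomes bonded to oxygen. The alkyne has two different ends, so a second orientation with the ends of the chain swapped can also be drawn; the product here is the one with the ethyl group beside the ring oxygen. That product holds a five-membered ring, running C3, O7, N9, C5, C1 and back to C3, with bromine on C5, the ester on C1 and ethyl on C3. N9 and O7 remain neighbours in this ring, neither C5-N9 nor C1-C3 is drawn as a triple bond in it, and it bears no formal charges. At the saddle point the reacting atoms form a ring of five atoms.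

No structure was relaxed in a solvent: each number there rests on single points at the gas-phase geometries and is set against the gas phase; energies are electronic, at B3LYP-D3(BJ)/def2-SVP, the barrier counted from the complex of the two partners; 0.5 kcal/mol or less counts as about the same. For this step the calculation finds a barrier of 12.8 kcal/mol in the gas phase. The conductor-like model raises the barrier by 1.1 kcal/mol in acetonitrile and raises it by 0.6 kcal/mol in toluene. SMD raises the barrier by 0.7 kcal/mol in acetonitrile and raises it by 0.5 kcal/mol in toluene: the second counts as about the same as in the gas phase. Which of the two continuum models is used, the conductor-like one or SMD, moves the barrier by no more than 0.5 kcal/mol for either solvent. The charges are IAO charges. The labelled atoms are C1 and C3 of the alkyne and C5, N9 and O7 of the nitrile oxide; C5-C1 and O7-C3 form at them, and C5-N9, C1-C3 and N9-O7 lose bond order. The labelled atoms bear 0.18 e less charge, whatever its sign, at the transition state than at the reactant end of the path. Take 100 steps computed alike whose labelled atoms bear over 0.10 e less charge, signs aside, at the transition state: acetonitrile in the conductor-like model lowers the barrier in 31 of them, leaves it about the same in 36 and raises it in 33; this step is among the 33 with the higher barrier; in SMD acetonitrile raises this step's barrier.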